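Bonds to make and break in `[H]/[N:1]=[CH:5]\[C:8](=O)[CH2:4][CH3:7]>>[CH2:7]=[CH2:4].O=[C:8]=[CH:5][NH2:1]`: N1-H7 has to form, and C7-H7 and C4-C8 have to break. What is called its class here: steps of two public data sets, computed anew, whose bonds form, break and change in order between the same elements and in the same pattern as this one's.

Take the starting material along its chain. It is an open chain of five heavy atoms with one oxygen on it: a ketone joined to an ethyl group and to an imine carbon. N1 is the imine nitrogen; it holds one hydrogen, which stays where it is throughout the step, and a double bond to C5. C5 holds one hydrogen and is joined to the carbonyl carbon C8. C8 has its oxygen, and its remaining single bond goes to C4. C4 is the methylene of the ethyl group, with two hydrogens, and C7 is the methyl end, with three, one of them H7. The drawing has no ring, no formal charge and no further substituent.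

In the step, H7 leaves C7 and lands on N1, and C4-C8 breaks, so one molecule gives two. Three other bonds change order with that: C5-N1 drops to a single bond, C8-C5 rises to a double bond, and C4-C7 rises to a double bond. At the saddle point the reacting atoms N1, C5, C8, C4, C7 and H7 form a ring of six atoms.

C4 and C7 come away as ethylene, each now a methylene end of the new double bond. The other fragment is a ketene with an amino group on C5: C8 bears its oxygen and C5 and nothing else, and N1 bears two hydrogens, the former H7 among them.

Gas phase, electronic energies, barriers from the minimum at the reactant end of the path; the geometries come from B3LYP-D3(BJ)/def2-SVP. The barrier of this step: 61.6 kcal/mol at B3LYP/def2-SVP; 60.8 kcal/mol at B3LYP-D3(BJ)/def2-SVP; the move, -0.8 kcal/mol. That move has a median of -0.8 kcal/mol in its class (41 steps computed alike) and runs from -1.3 kcal/mol to -0.3 kcal/mol in eight of ten: this step lies inside that span. A next step of this class computed alike: its barrier at B3LYP/def2-SVP plus the class's median, give or take 0.5 kcal/mol, is what to expect at B3LYP-D3(BJ)/def2-SVP: it held in eight of ten or more of these steps. For this step the sum is 60.8 kcal/mol and the barrier at B3LYP-D3(BJ)/def2-SVP 60.8 kcal/mol: 0.0 kcal/mol apart, within the allowance; without the median added the miss is 0.8 kcal/mol; this step is one of the 41 steps counted.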